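`N#CCC[C:3]1(CCC#N)[N:6]=[N:9][CH2:4][S:1]1`

Two cyanoethyl chains sit on C3 of `N#CCC[C:3]1(CCC#N)[N:6]=[N:9][CH2:4][S:1]1`, each with two methylene groups between C3 and the cyano carbon, and C3 carries no hydrogen. The other neighbours of C3 are S1 and N6. Beside S1 in the five-membered ring stands C4, a methylene carbon with two hydrogens and no other substituent, bonded to N9, and N6 and N9 share a double bond. The step as drawn is `N#CCC[C:3]1(CCC#N)[N:6]=[N:9][CH2:4][S:1]1>>N#CCC[C-:3](CCC#N)[S+:1]=[CH2:4].[N:6]#[N:9]`. The step drawn here, read from left to right, is a loss of dinitrogen from a 2,5-dihydro-1,3,4-thiadiazole to a reactive thiocarbonyl ylide, which goes on to a thiirane in the Barton-Kellogg olefination. Two bonds break, C4-N9 and N6-C3, and the ring opens. N6 and N9 leave as `N#N`, whose triple bond takes the place of the double bond of the ring. In `[CH2:4]=[S+:1][C-:3](CCC#N)CCC#N`, C4-S1 rises to a double bond; S1 now bears a formal positive charge and C3, with its two chains, a formal negative charge. Electronic energies in the gas phase, barriers from the reactant at its lowest located minimum; both levels on geometries from B3LYP-D3(BJ)/def2-SVP. The barrier of this step: 30.3 kcal/mol at B3LYP-D3(BJ)/def2-SVP; 25.2 kcal/mol at B3LYP-D3(BJ)/def2-TZVP; the move, -5.1 kcal/mol. Of its class 36 steps are computed alike: for them that move has a median of -4.2 kcal/mol, and eight of ten lie between -5.2 kcal/mol and -3.7 kcal/mol: this step lies inside that span. For a next step of this class computed alike, add the class's median to its barrier at B3LYP-D3(BJ)/def2-SVP and allow 1.0 kcal/mol either way for the barrier at B3LYP-D3(BJ)/def2-TZVP: the sum lay that near in eight of ten or more of the steps counted. Taken as it is, this step's barrier at B3LYP-D3(BJ)/def2-SVP misses the one at B3LYP-D3(BJ)/def2-TZVP by 5.1 kcal/mol; the sum with the median, 26.1 kcal/mol, is 0.9 kcal/mol off, within the allowance. This step is not among the 36 steps counted.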